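Student: What does the transition state of this ring closure look like, and how high does it stand?

On seeing the structures, the forecaster thought of a ring closure in which both new bonds are made in one event. Let me put the molecules before you, so that its reasoning can be followed. The whole step is `C1C[C:9](=[CH2:4])[C:7]1=[CH2:2].NC(=O)[CH:5]=[CH2:6]>>NC(=O)[C@H:5]1[CH2:4][C:9]2=[C:7](CC2)[CH2:2][CH2:6]1`, and partner A is `[CH2:2]=[C:7]1CC[C:9]1=[CH2:4]`, which bears C2, C4, C7 and C9, and partner B is `[CH2:6]=[CH:5]C(N)=O`, which bears C5 and C6. In partner A a four-membered ring carries two methylene groups outside the ring, C2 on C7 and C4 on C9, and C7 is joined to C9. In partner B the carbon C5 carries the amide group, while C6 is a plain methylene end. As drawn, C2-C6 forms and C4-C5 forms, so a six-membered ring closes; C2-C7, C4-C9 and C5-C6 drop to single bonds; C7-C9 rises to a double bond, and that double bond lies inside the four-membered ring of the product `NC(=O)[C@@H]1CCC2=C(CC2)C1`.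

Now the reasoning. The forecaster reasoned that the small ring fixes the two methylene groups in the arrangement needed for reaction, so that no turning about C7-C9 should have to be paid for. It reasoned that the amide group would polarise its double bond and make C6 the end that reacts with greater ease. The contact of C6 with C2 was therefore expected to be the tighter one at the saddle point, and the contact at the amide-bearing C5 was expected to be the longer one. The forecaster argued that the cost of placing a double bond inside the four-membered ring would be felt only toward the end of the path, so the top should be reached while both new bonds are still long. For the height, it expected help from the amide group and from the prepared shape of partner A, and it expected the exo arrangement and the coming cost in the small ring to take some of that help back.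

With that laid out, we can turn to the optimised saddle point, where the reacting atoms form a ring of six atoms in the exo shape, with the amide carbonyl group s-cis to the reacting C5-C6 double bond. Take the bond at the unsubstituted end of partner B: the geometry has C2-C6 measuring 2.08 Å at the transition state. The forecast of 2.15 Å for C2-C6 is 0.07 Å longer than the calculated value and counts as a hit. At the amide-bearing carbon the structure shows C4-C5 measuring 2.41 Å. For this second contact, the forecast of 2.35 Å for C4-C5 is 0.06 Å shorter than the calculated value and counts as a hit.

Lengths alone do not say how far along the path we are, and bond orders help here. A word on definitions: the bond orders are of Wiberg's kind, in the IAO basis and the charges are IAO charges, at B3LYP-D3(BJ)/def2-SVP. By that count, C2-C6 has made 46% of its change in bond order at the transition state, and C4-C5 has made 30% of its change in bond order. Over the pair, on average the two forming bonds stand at 38% of their change in bond order. On the position of the saddle point, the blind forecast that the transition state would be early holds: this is an early transition state.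

That leaves your question about the height. The convention comes before any energy: unless something else is named, an energy here is an electronic energy at ωB97M-V/def2-TZVP on geometries from B3LYP-D3(BJ)/def2-SVP in the gas phase, and a barrier is counted from the separated molecules. The climb comes out as a 17.7 kcal/mol barrier in electronic energy above the separated molecules at ωB97M-V/def2-TZVP//B3LYP-D3(BJ)/def2-SVP in the gas phase. Set against that figure, the blind forecast of 19.5 kcal/mol for the barrier in electronic energy above the separated molecules at ωB97M-V/def2-TZVP//B3LYP-D3(BJ)/def2-SVP in the gas phase lies 1.8 kcal/mol over the calculated value and counts as a hit.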